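Start with what the forecaster could see. It had the drawn reactant `C[CH:7]([OH:8])CN(N)[C:2](=[O:6])O` and the drawn product `CC(=O)CN(N)C(O)O`, the list of bonds that change, and the method to be used. It had no geometry, no energy and no bond order from any calculation.

What do the drawings alone tell you? C7 carries a methyl group, the hydrogen H7 and the hydroxyl oxygen O8, and O8 carries H8. C2 sits on the nitrogen, bears a hydroxyl group and is doubly bonded to O6. Two hydrogens have to change places. C7-H7 breaks and C2-H7 forms. O8-H8 breaks and O6-H8 forms. C7-O8 rises to a double bond, and C2-O6 drops to a single bond. The reacting atoms C7, H7, C2, O6, H8 and O8 form a ring of six atoms at the transition state.

Now the reasoning toward the guesses. The forecaster pictured both hydrogens moving in a single event, H7 going to C2 with its bonding pair and H8 going to O6 as a proton. The forecaster reasoned that the chain from C7 through the methylene carbon and the nitrogen to C2 ties the reacting ring a second time, so the approach of H7 to C2 should be awkward. It thought the bond from C7 to H7 would be costly to break. The forecaster judged C2 to be a poor place to receive H7, since the neighbouring nitrogen and hydroxyl oxygen were thought to stabilise the double bond to O6. The forecaster argued that the product should lie high in energy, so the transition state was expected to be late. For the proton it expected both distances to be intermediate, with H8 expected to stand closer to O6 than to O8. The awkward geometry and the poor receiving carbon should, in the forecaster's view, make the climb a high one.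

Where does H8 stand at the saddle point? Take its old partner as the starting mark: the optimised structures have O8-H8 measuring 0.98 Å at the reactant end of the path and then O8-H8 measuring 1.40 Å at the transition state. The forecast of 1.30 Å for O8-H8 came out 0.10 Å too short, which counts as a hit. Turn to the new partner, where you find O6-H8 measuring 1.07 Å, on the way to O6-H8 measuring 0.97 Å at the product end of the path. On this distance, the blind forecast of 1.15 Å for O6-H8 at the transition state came out 0.08 Å too long, which counts as a hit.

And H7? The saddle point shows C7-H7 measuring 1.42 Å and C2-H7 measuring 1.43 Å.

How far along is the whole ring? A convention is needed: bond orders are Wiberg bond orders in the IAO basis and charges are IAO charges, at B3LYP-D3(BJ)/def2-SVP. By that count, O6-H8 has covered 69% of the way to its product bond order at the transition state, and C2-H7 has covered 47% of the way to its product bond order. Over the ring, the four forming and breaking bonds have made 59% of their change in bond order on average. The position of the saddle point: the blind forecast that the transition state would be late does not hold: the saddle point is central.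

How high is the climb? For the energies, the level is ωB97M-V/def2-TZVP//B3LYP-D3(BJ)/def2-SVP in the gas phase and the energies are given in electronic energy, unless something else is named; a barrier is counted from the minimum at the reactant end of the path. The calculation finds a barrier in electronic energy above the minimum at the reactant end of the path at ωB97M-V/def2-TZVP//B3LYP-D3(BJ)/def2-SVP in the gas phase that comes to 62.2 kcal/mol. As for the height, the blind forecast of 52.0 kcal/mol for the barrier in electronic energy above the minimum at the reactant end of the path at ωB97M-V/def2-TZVP//B3LYP-D3(BJ)/def2-SVP in the gas phase came out 10.2 kcal/mol too low.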